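The forecaster could see the two structures, the bonds that change, the level and the medium. It could see no energy, no length and no charge from the calculation.

The drawn step is `CCC(=O)[N-:3][N+:6](C)=[CH2:9].C[C:5]#[C:8]C=O>>CCC(=O)[N:3]1[N:6](C)[CH2:9][C:5](C)=[C:8]1C=O`.

The step drawn here, read from left to right, is a 1,3-dipolar cycloaddition of an azomethine imine to an alkyne.

Partner A is `[CH2:9]=[N+:6](C)[N-:3]C(=O)CC`, which bears N3, N6 and C9, and partner B is `C[C:5]#[C:8]C=O`, which bears C5 and C8.

What do the drawings say? In partner A, N3 carries the propanoyl group and the formal negative charge. N6 carries a methyl group, the formal positive charge and the double bond to the methylene end C9. In partner B, C5 carries a methyl group and C8 carries the aldehyde group. Two bonds form, C9-C5 and N3-C8, and the product has a five-membered ring. C9-N6 drops to a single bond, and the triple bond C5-C8 ends up as a double bond.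

What would somebody make of this with only these drawings to go on? The forecaster reasoned that the aldehyde on C8 would draw electron density out of the triple bond and leave C5 the most electrophilic site. It reasoned that the propanoyl group would blunt N3 and, mistakenly, that this would leave C9 the freer donor, though the nucleophilic end of an azomethine imine is the terminal nitrogen, here N3. The forecaster concluded that C9-C5 should run ahead of N3-C8 at the transition state. The forecaster guessed a figure for each length, with C9-C5 the shorter of the two.

How high should the barrier be, and where should the transition state lie? The forecaster reasoned that a reactive dipole and an activated alkyne should ease the climb from the complex, and that the lost amide conjugation and the bending of the alkyne should hold the barrier up. It guessed a figure for that barrier. It expected a strongly exothermic step, since two strong sigma bonds would be made at the cost of a triple bond. The forecaster concluded that the transition state should be early, with both forming bonds still long.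

Now the geometry. The optimised saddle point has a C9-C5 distance of 2.07 Å at the transition state.

The forecast of 2.15 Å for C9-C5 turned out 0.08 Å too long, which counts as a hit.

The second forming bond appears there as an N3-C8 distance of 2.55 Å.

The forecast of 2.50 Å for N3-C8 turned out 0.05 Å too short, which counts as a hit.

The finished ring has a C9-C5 distance of 1.51 Å at the product end of the path and an N3-C8 distance of 1.42 Å.

How far have the bonds come at the saddle point? Charges are IAO charges and bond orders are Wiberg bond orders in the IAO basis, at B3LYP-D3(BJ)/def2-SVP. The two new bonds appear there as C9-C5 with a bond order of 0.39 at the transition state and N3-C8 with a bond order of 0.15. Beside them stand C9-N6 with a bond order of 1.37 and C5-C8 with a bond order of 2.39. On the scale from one end of the path to the other, C9-C5 stands at 38% of its change in bond order, and N3-C8 stands at 14% of its change in bond order. On average the two forming bonds stand at 26% of their change in bond order.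

The blind forecast that the transition state would be early holds: this is an early transition state.

Along the path the bonds change in one stage.

Has charge passed between the two molecules by this point? Partner A has given up 0.12 e of charge at the transition state, and partner B has taken up 0.12 e of charge at the transition state. The nitrogen end of the dipole has N3 with a charge of -0.39 e at the reactant end of the path and N3 with a charge of -0.31 e at the transition state. Its carbon end has C9 with a charge of -0.18 e at the reactant end of the path and C9 with a charge of -0.15 e at the transition state. On the alkyne, the methyl-bearing carbon has C5 with a charge of 0.01 e at the reactant end of the path and C5 with a charge of -0.03 e at the transition state, and the aldehyde-bearing carbon has C8 with a charge of -0.10 e at the reactant end of the path and C8 with a charge of -0.07 e at the transition state.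

What remains is the energy. Unless something else is named, barriers are counted from the complex of the two partners and given in electronic energy, in the gas phase, at PBE0-D3(BJ)/def2-TZVP//B3LYP-D3(BJ)/def2-SVP. The frontier orbitals are the place to begin. Partner A has the HOMO of partner A at -6.0 eV at B3LYP-D3(BJ)/def2-SVP and the LUMO of partner A at -1.7 eV at B3LYP-D3(BJ)/def2-SVP. Partner B has the HOMO of partner B at -7.4 eV at B3LYP-D3(BJ)/def2-SVP and the LUMO of partner B at -1.8 eV at B3LYP-D3(BJ)/def2-SVP. The gap from the HOMO of partner B to the LUMO of partner A at B3LYP-D3(BJ)/def2-SVP, 5.7 eV, is larger than the gap from the HOMO of partner A to the LUMO of partner B at B3LYP-D3(BJ)/def2-SVP, 4.2 eV.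

What does the saddle-point shape cost? The calculation gives 13.3 kcal/mol of electronic energy to distort partner A into its transition-state shape at B3LYP-D3(BJ)/def2-SVP in the gas phase. Beside it stands 9.9 kcal/mol of electronic energy to distort partner B into its transition-state shape at B3LYP-D3(BJ)/def2-SVP in the gas phase. Against these two comes an electronic interaction energy of -18.6 kcal/mol between the two distorted partners at the transition state at B3LYP-D3(BJ)/def2-SVP in the gas phase. The 13.3 kcal/mol of electronic energy to distort partner A, the 9.9 kcal/mol of electronic energy to distort partner B and the electronic interaction energy of -18.6 kcal/mol between them add up to the barrier of 4.6 kcal/mol in electronic energy above the separated molecules at B3LYP-D3(BJ)/def2-SVP in the gas phase.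

The two ends of the path are set apart by a reaction energy that comes to -60.0 kcal/mol between the minima at the two ends of the path, in electronic energy at PBE0-D3(BJ)/def2-TZVP//B3LYP-D3(BJ)/def2-SVP in the gas phase.

Last comes the height that the step has to clear, a barrier of 8.7 kcal/mol above the complex of the two partners, in electronic energy at PBE0-D3(BJ)/def2-TZVP//B3LYP-D3(BJ)/def2-SVP in the gas phase.

The blind forecast of 12.0 kcal/mol for the barrier in electronic energy above the complex of the two partners at PBE0-D3(BJ)/def2-TZVP//B3LYP-D3(BJ)/def2-SVP in the gas phase turned out 3.3 kcal/mol too high. With the geometries unchanged, a better level, ωB97M-V/def2-TZVP, gives this step a barrier of 14.0 kcal/mol above the complex of the two partners and a reaction energy of -56.5 kcal/mol.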